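Student: For `C(c1ccccc1)Sc1nc(c[c:6]([Cl:9])n1)N1CCCCC1.[c:7]1(ccccc1)[O-:8]>>[Cl-:9].c1(N2CCCCC2)nc(n[c:6]([O:8][c:7]2ccccc2)c1)SCc1ccccc1`, what is the barrier, and what do the two bonds at C6 look like at the transition state?

Tutor: Working blind from the structures, the forecaster thought that the ring nitrogen next to C6 would activate that carbon. It reasoned that the second ring nitrogen could also carry negative charge.

The step is an attack by an anion at a halogen-bearing aromatic carbon.

The substrate has a six-membered ring with two ring nitrogens, and that ring bears a piperidinyl group and a benzylthio group. C6 bears Cl9, and O8 carries the negative charge of the phenoxide. C6-O8 forms, Cl9-C6 breaks, and chloride leaves.

The forecaster reasoned that the piperidinyl nitrogen would donate its lone pair into the ring. That donation should raise the energy of the negative charge building on the ring. It judged the benzylthio group to be only mildly helpful or neutral. It thought of the phenoxide as a delocalized and fairly weak oxygen nucleophile that would gain less from the new bond than an alkoxide would. It assumed that the barrier would be counted with the anion bound by weak contacts to hydrogens of the substrate. The forecaster concluded that the attraction between the partners would therefore do nothing to lower that barrier. From these reasons the forecaster inferred a value for the barrier.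

The forecaster then reasoned that a deactivated ring and a weak nucleophile would give a transition state with substantial bond formation. It expected C6-O8 to be well developed but stretched. It expected Cl9-C6 to be moderately lengthened from its usual aryl value.

Now to the calculation: values are gas-phase electronic energy, counted from the complex of the two partners, except where stated. Behind the energies and structures stands a neural network potential, OrbMol v2.

The step as drawn carries a -24.4 kcal/mol reaction energy from one end of the path to the other, the products staying together as one complex. For your first question the computation returns a barrier of 16.2 kcal/mol. The blind forecast of 15.0 kcal/mol for the barrier lies 1.2 kcal/mol under the calculated value. The barrier rests on one starting conformer.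

Now the bonds around the reacting carbon. Charges and Wiberg bond orders come from GFN2-xTB. The saddle point shows C6-O8 with a bond order of 0.43 in the transition state and Cl9-C6 with a bond order of 0.89. On the phenoxide's side of the oxygen stands C7-O8 with a bond order of 1.21.

On the oxygen side, the optimised structures give C6-O8 at 1.35 Å at the end of the path and C6-O8 measuring 1.84 Å at the transition state. The guess of 1.85 Å for C6-O8 is 0.01 Å longer than the calculated value.

The chlorine side has Cl9-C6 at 1.75 Å in the path's first minimum and Cl9-C6 measuring 1.78 Å at the saddle point. The forecast of 2.10 Å for Cl9-C6 is 0.32 Å longer than the calculated value. The potential approximates ωB97M-V/def2-TZVPD. To match DFT on like steps, the energy of the saddle point was lowered by three tenths of a kcal/mol.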